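`CO[C@H]1C[O:3][C@H:1]1[CH3:5]`

Student: How high is the barrier for losing methane from C1 of `CO[C@H]1C[O:3][C@H:1]1[CH3:5]`, and what does the transition state look like?

Tutor: Let me begin with what a forecaster who saw only the structures thought on meeting them. The forecaster reasoned that both departing groups leave from one and the same carbon, so that C1 would end up with only two bonds next to the ring oxygen O3. The forecaster pictured the lone pair of O3 as the one helper for that carbon, and it reasoned that this help should bring the cost down somewhat. The methyl carbon was thought to be a poor taker of hydrogen. The forecaster judged that moving a hydrogen between two carbons whose own bond is being cut in the same step would be intrinsically costly. The forecaster concluded that the product would lie high in energy, and it expected a costly climb on that ground. The forecaster inferred that the transition state should be late. It expected H1 to stand roughly midway between its two carbons, so that the old bond of H1 would be stretched well past its resting value, and it expected the new bond of H1 to be close to made.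

Now read the drawn structures yourself. The whole reaction is `CO[C@H]1C[O:3][C@H:1]1[CH3:5]>>CO[C@H]1C[O+:3]=[C-:1]1.[CH4:5]`. The reactant is a four-membered ring of three carbons and O3, and C1 carries H1 and the methyl carbon C5. C1-H1 breaks, C1-C5 breaks, and C5-H1 forms, which gives methane `[CH4:5]` beside the ring fragment `CO[C@@H]1[C-:1]=[O+:3]C1`. The three reacting atoms C1, C5 and H1 make a ring of three at the transition state. According to the calculation, the path has a single stage.

Where do the atoms start? The calculation gives a C1-H1 distance of 1.11 Å at the reactant end of the path and a C1-C5 distance of 1.51 Å. At the saddle point it gives C5-H1 at 1.46 Å and C1-H1 at 1.19 Å and C1-C5 at 2.29 Å at the transition state. For the hydrogen that means C1-H1 at the transition state, 1.19 Å, is shorter than C5-H1, 1.46 Å. In methane the calculation gives a C5-H1 distance of 1.10 Å at the product end of the path.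

Lengths are one measure, and bond orders are another. A word on definitions: the charges are IAO charges and the bond orders are of Wiberg's kind, in the IAO basis, at B3LYP-D3(BJ)/def2-SVP. On the carbon that is left behind, the bond order of C1-C5 at the transition state, 0.60, is smaller than that of C1-H1, 0.66. The new bond to the methyl carbon shows a C5-H1 bond order of 0.27 at the transition state, and the ring bond to oxygen shows an O3-C1 bond order of 1.15. As a measure over all of them, on average the three forming and breaking bonds stand at 33% of their change in bond order. The calculation also gives a synchronicity of 0.87 at the transition state.

The charges tell where the electrons go. The calculation puts -0.39 e on C5 at the reactant end of the path, and then -0.51 e on C5 at the transition state with 0.20 e on H1.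

Now the energies, and a convention for them: unless something else is named, an energy here is an electronic energy at ωB97M-V/def2-TZVP on geometries from B3LYP-D3(BJ)/def2-SVP in the gas phase, and a barrier is counted from the minimum at the reactant end of the path. For the climb the calculation gives a barrier of 93.1 kcal/mol in electronic energy above the minimum at the reactant end of the path at ωB97M-V/def2-TZVP//B3LYP-D3(BJ)/def2-SVP in the gas phase. For the whole step it gives a reaction energy of 64.0 kcal/mol in electronic energy between the minima at the two ends of the path at ωB97M-V/def2-TZVP//B3LYP-D3(BJ)/def2-SVP in the gas phase.

That leaves the guesses, one by one. On the height: the blind forecast of 88.0 kcal/mol for the barrier in electronic energy above the minimum at the reactant end of the path at ωB97M-V/def2-TZVP//B3LYP-D3(BJ)/def2-SVP in the gas phase came out 5.1 kcal/mol too low. On the new bond of H1: the blind forecast of 1.40 Å for C5-H1 at the transition state came out 0.06 Å too short, which counts as a hit. On the old bond of H1: the forecast of 1.42 Å for C1-H1 came out 0.23 Å too long. On the place of the saddle point along the path: the blind forecast that the transition state would be late does not hold: this is an early transition state.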